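`C[CH:6]=[CH2:7].C=[C:5]1N(C)[C:4]1=O`

Two bonds have to be made, C6-C5 and C7-C4, and one bond, C4-C5, has to be broken. The alkene `C[CH:6]=[CH2:7]` meets the small lactam `C=[C:5]1N(C)[C:4]1=O`, whose ring as drawn holds three atoms: the carbonyl carbon C4, the carbon C5 that carries the exocyclic methylene group, and the nitrogen with its methyl group. The methyl-bearing carbon C6 of the alkene attaches to C5, and the methylene end C7 attaches to C4. The two alkene carbons thus enter between C4 and C5, and the product `C=[C:5]1N(C)[C:4](=O)[CH2:7][CH:6]1C` is a lactam with a ring of five atoms as drawn. In the same step C6-C7 drops to a single bond. At the saddle point the reacting atoms C4, C5, C6 and C7 form a ring of four atoms. The geometries of this saddle point and of the minima on both sides were optimised at B3LYP-D3(BJ)/def2-SVP; the other levels are single points on these structures.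

How high is the barrier of this insertion, and by how much does the number differ when another level evaluates the same structures? For the energies a convention is needed: the level is B3LYP-D3(BJ)/def2-SVP in the gas phase and the energies are given in electronic energy, unless something else is named; a barrier is counted from the separated molecules. According to the calculation, keeping the structures of the saddle point and of the minima on both sides as B3LYP-D3(BJ)/def2-SVP gave them, the barrier in electronic energy above the separated molecules in the gas phase is 38.5 kcal/mol at B3LYP-D3(BJ)/def2-SVP, 45.4 kcal/mol at B3LYP/def2-SVP and 39.4 kcal/mol at ωB97M-V/def2-TZVP.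

Next come the shifts against the level of the geometries, taken in the same order of levels. With the dispersion term left out, in electronic energy in the gas phase, the change from B3LYP-D3(BJ)/def2-SVP to B3LYP/def2-SVP//B3LYP-D3(BJ)/def2-SVP raises the barrier, counted from the separated molecules, by 6.9 kcal/mol. For the remaining level, in electronic energy in the gas phase, the change from B3LYP-D3(BJ)/def2-SVP to ωB97M-V/def2-TZVP//B3LYP-D3(BJ)/def2-SVP moves the barrier, counted from the separated molecules, by 1.0 kcal/mol, which counts as about the same.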